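Which bonds have to be made and broken in `CC[N+:2](=[CH2:6])[O-:7].C/[CH:3]=[CH:1]/[N+](=O)[O-]>>CC[N:2]1[CH2:6][C@H:1]([N+](=O)[O-])[C@@H:3](C)[O:7]1`?

Two bonds have to be made, C6-C1 and O7-C3, and on the other side of the balance C6-N2 drops to a single bond and C1-C3 drops to a single bond. The step drawn here, read from left to right, is a 1,3-dipolar cycloaddition of a nitrone to an alkene.

Start with the left-hand side. The nitrone `[CH2:6]=[N+:2]([O-:7])CC` has an ethyl group on N2, and N2 carries the formal positive charge. O7 is bonded to N2 and carries the formal negative charge, and C6 is a methylene end joined to N2 by the double bond. The alkene `C/[CH:3]=[CH:1]/[N+](=O)[O-]` has two reacting carbons, each with one hydrogen: C1 bears the nitro group and C3 bears a methyl group, and these two groups are drawn trans across the double bond.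

On the right-hand side stands one molecule, `CC[N:2]1[CH2:6][C@H:1]([N+](=O)[O-])[C@@H:3](C)[O:7]1`, an isoxazolidine. Its ring has five atoms, running N2, C6, C1, C3, O7 and back to N2. N2 and O7 carry no formal charge there. C1, with its nitro group, and C3, with its methyl group, are stereocentres, each drawn with a defined configuration.

One set of geometries, optimised at B3LYP-D3(BJ)/def2-SVP, serves both levels; the energies are electronic, in the gas phase; reaction energies are differences between the separate, relaxed molecules of the two sides. The reaction energy of this step is -32.2 kcal/mol at B3LYP-D3(BJ)/def2-SVP, -24.3 kcal/mol at B3LYP-D3(BJ)/def2-TZVP; the shift is +7.9 kcal/mol. In this class, with 482 steps counted, the median shift is +7.3 kcal/mol, with eight of ten between +6.2 kcal/mol and +8.4 kcal/mol; among those counted, this step lies inside that span. With a further step of this class in hand, its reaction energy at B3LYP-D3(BJ)/def2-SVP plus 7.3 kcal/mol stands for the one at B3LYP-D3(BJ)/def2-TZVP, with a margin of 1.1 kcal/mol, that span's farthest reach from its median; such a margin covers the move from one level to the other and says nothing of the error left at the second. Applied to this step, the rule turns -32.2 kcal/mol into -24.9 kcal/mol (plus 7.3 kcal/mol); the value computed at B3LYP-D3(BJ)/def2-TZVP is -24.3 kcal/mol, a gap of 0.6 kcal/mol, inside the margin. With the geometries unchanged, a better level, ωB97M-V/def2-TZVP, gives this step a reaction energy of -35.9 kcal/mol.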